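Question: how high is the barrier of the ring closure `CC(=O)[N-:9][N+:4](C)=[CH2:6].C[C:8](C)=[CH2:2]>>CC(=O)[N:9]1[N:4](C)[CH2:6][CH2:2][C:8]1(C)C`, and on what does the number that one quotes depend?

Start with the drawn structures. In `CC(=O)[N-:9][N+:4](C)=[CH2:6]` the methylene carbon C6 is doubly bonded to N4, which bears a methyl group and the formal positive charge. Its neighbour N9 bears the formal negative charge and an acetyl group. In `C[C:8](C)=[CH2:2]` C2 is an unsubstituted methylene end, and C8 carries two methyl groups. C6-C2 forms and N9-C8 forms. C6-N4 drops to a single bond, and so does C2-C8. The product `CC(=O)N1N(C)CCC1(C)C` contains a saturated five-membered ring.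

From these structures the forecaster reasoned that the two methyl groups on C8 and the acetyl group on N9 would stand close to where N9-C8 has to close. The forecaster thought that the acetyl group would also make N9 a weaker partner, so it expected a barrier somewhat above that of an alkene without these methyl groups. For the reaction energy the forecaster argued that trading two pi bonds for two sigma bonds and ending the charge separation should release much energy. It reasoned that some of this would be spent on the lost delocalisation of N9 into the carbonyl group and on the closed ring.

Now the convention: barriers are counted from the separated molecules; unless something else is named they are given in electronic energy, in the gas phase, at ωB97M-V/def2-TZVP//B3LYP-D3(BJ)/def2-SVP. For this saddle point the calculation gives a 13.2 kcal/mol barrier in electronic energy above the separated molecules at ωB97M-V/def2-TZVP//B3LYP-D3(BJ)/def2-SVP in the gas phase. On the height of the climb, the blind forecast of 17.0 kcal/mol for the barrier in electronic energy above the separated molecules at ωB97M-V/def2-TZVP//B3LYP-D3(BJ)/def2-SVP in the gas phase lies 3.8 kcal/mol over the calculated value. The two sides of the equation are separated by a -48.4 kcal/mol reaction energy in electronic energy between the separate, relaxed molecules of the two sides at ωB97M-V/def2-TZVP//B3LYP-D3(BJ)/def2-SVP in the gas phase. The blind forecast of -34.0 kcal/mol for the reaction energy in electronic energy between the separate, relaxed molecules of the two sides at ωB97M-V/def2-TZVP//B3LYP-D3(BJ)/def2-SVP in the gas phase lies 14.4 kcal/mol over the calculated value.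

The starting point of the count comes next. The two molecules form a complex on their way to the saddle point, and from there one finds a 15.0 kcal/mol barrier in electronic energy above the complex of the two partners at ωB97M-V/def2-TZVP//B3LYP-D3(BJ)/def2-SVP in the gas phase. At the level of the geometry itself, counted from the complex of the two partners the barrier in electronic energy at B3LYP-D3(BJ)/def2-SVP in the gas phase is 3.1 kcal/mol higher than counted from the separated molecules. One caution: in a basis of this size each partner borrows the other's basis functions once the two are close, which lowers the complex and the transition state by a few kcal/mol against the separated molecules (basis-set superposition).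

Then the level of theory, on unchanged geometries: the barrier in electronic energy above the separated molecules in the gas phase, always with the saddle point and the minima on both sides as optimised at B3LYP-D3(BJ)/def2-SVP, comes to 7.1 kcal/mol at B3LYP-D3(BJ)/def2-SVP, 11.3 kcal/mol at B3LYP-D3(BJ)/def2-TZVP, 13.7 kcal/mol at M06-2X/def2-TZVP, 9.5 kcal/mol at ωB97X-D/def2-SVP and 13.2 kcal/mol at ωB97M-V/def2-TZVP. Expressed as shifts, set against B3LYP-D3(BJ)/def2-SVP, ωB97X-D/def2-SVP//B3LYP-D3(BJ)/def2-SVP raises the barrier, counted from the separated molecules, by 2.5 kcal/mol, both in electronic energy in the gas phase. With the triple-zeta basis, set against B3LYP-D3(BJ)/def2-SVP, B3LYP-D3(BJ)/def2-TZVP//B3LYP-D3(BJ)/def2-SVP raises the barrier, counted from the separated molecules, by 4.2 kcal/mol, both in electronic energy in the gas phase. With another functional, set against B3LYP-D3(BJ)/def2-SVP, M06-2X/def2-TZVP//B3LYP-D3(BJ)/def2-SVP raises the barrier, counted from the separated molecules, by 6.6 kcal/mol, both in electronic energy in the gas phase.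

The medium remains. For the first continuum, going from the gas phase to a conductor-like polarizable continuum model of toluene at B3LYP-D3(BJ)/def2-SVP, in electronic energy, moves the barrier, counted from the separated molecules, by 0.9 kcal/mol, which counts as about the same. For the second, going from the gas phase to a conductor-like polarizable continuum model of acetonitrile at B3LYP-D3(BJ)/def2-SVP, in electronic energy, raises the barrier, counted from the separated molecules, by 1.4 kcal/mol.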